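`C[Si](C)(C)O[C:3](=[CH2:8])[CH2:6][Se@:1](C)=[O:2]>>C[Si](C)(C)O[C:3]([CH2:8][O:2][Se:1]C)=[CH2:6]`

`CC(C)(C)O[C:3](=[CH2:8])[CH2:6][Se@@:1](C)=[O:2]>>CC(C)(C)O[C:3]([CH2:8][O:2][Se:1]C)=[CH2:6]`

The two reactions shown share their class: either one, taken from left to right as drawn, is a [2,3]-sigmatropic rearrangement of an allylic sulfoxide or selenoxide (the Mislow-Evans type).

One change separates the two drawings: the trimethylsiloxy member carries a trimethylsiloxy group on C3, and the tert-butoxy member carries a tert-butoxy group there. The rest of the drawing applies to both, so I'll describe it once. Left-hand side: an allylic selenoxide. C3 is double-bonded to the terminal methylene C8 and single-bonded to C6; C6 carries Se1, which has a methyl group and a double bond to O2. Right-hand side: C3 is double-bonded to C6, now the terminal methylene, and single-bonded to C8; C8 carries O2, and O2 carries Se1. The right-hand side has the new bond C8-O2, and C6-Se1 is lost. C3-C6 rises to a double bond, C8-C3 drops to a single bond, and Se1-O2 drops to a single bond. The changed group is attached through its oxygen to C3 on both sides, so it sits directly on an atom whose bonds change, and C6 and C8 are its neighbours. The silicon of one group and the tertiary carbon of the other stand beyond that oxygen. Se1 is three bonds from the group's oxygen on the left and four on the right; for O2 it is the reverse.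

The reaction energies compared are electronic ones, from the single level B3LYP-D3(BJ)/def2-SVP; structures are not part of the comparison: reactants and products are the gas-phase ones in both media; for both members the reaction energy is taken between the reactant and the product, each at its lowest located minimum, right-hand side less left-hand side; lower means more negative or less positive, and a lower member is named only where the two differ by more than 1.0 kcal/mol.

In the gas phase the reaction energy of the trimethylsiloxy member is -15.4 kcal/mol and that of the tert-butoxy member -16.8 kcal/mol, so that the tert-butoxy member lies 1.4 kcal/mol lower.

For the reaction energy in a conductor-like polarizable continuum model of acetonitrile the calculation returns -11.7 kcal/mol for the trimethylsiloxy member and -12.1 kcal/mol for the tert-butoxy member; with a difference of 0.4 kcal/mol no lower member is named.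

Run the tert-butoxy member's reaction forwards and the trimethylsiloxy member's backwards, on paper: the energy of that exchange is the tert-butoxy member's reaction energy less the trimethylsiloxy member's.

Between the gas phase and the conductor-like model of acetonitrile the shifts in reaction energy are +3.7 kcal/mol for the trimethylsiloxy member, +4.7 kcal/mol for the tert-butoxy member; the difference was -1.4 kcal/mol and becomes -0.4 kcal/mol: a change of 1.0 kcal/mol.

The count for this class covers 66 pairs built from 59 reactions: signs aside, the median is 4.7 kcal/mol for a reaction energy's shift and 0.5 kcal/mol for a difference's change, and 1.0 kcal/mol bounds the change in eight pairs out of ten; a lower member is named in the gas phase in 39 pairs; in the conductor-like model of acetonitrile that member stays lower in 26, gives way in none, and the call is too close in 13; this pair is one of the pairs counted for the class.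

In the case of one more pair from this class, the difference in the gas phase serves as the estimate in the conductor-like model of acetonitrile, to within 1.0 kcal/mol eight times out of ten; the lower member stays the lower in 26 of 39 pairs that can be ranked; a difference changes by 0.5 kcal/mol in the median, a reaction energy on its own shifts by 4.7 kcal/mol: at least twice as much; what is measured is the change of medium, not the error of the continuum model.

The rule, applied to this pair, misses by 1.0 kcal/mol, within the 1.0 kcal/mol allowed; and a ranking is possible in the gas phase (the tert-butoxy member lower) but not in the conductor-like model of acetonitrile.

How often such an estimate holds was counted on some computed cases of the class; for further cases it may hold less often.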